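Start with what sits on the reacting atoms. In the nitrile oxide `[O-:1][N+:9]#[C:7]c1cccc(Cl)c1` the carbon C7 carries a 3-chlorophenyl ring and is triply bonded to N9, and N9 holds O1, which bears the negative charge. In the alkyne `C[C:3]#[C:8]Br` the carbon C3 carries a methyl group and C8 carries a bromine. The reaction as drawn is `Clc1cccc([C:7]#[N+:9][O-:1])c1.C[C:3]#[C:8]Br>>C[c:3]1[c:7](-c2cccc(Cl)c2)[n:9][o:1][c:8]1Br`. Two bonds form in the same step, C7-C3 and O1-C8. At the transition state the reacting atoms form a ring of five atoms: C7, N9, O1, C8 and C3. The drawn product `C[c:3]1[c:7](-c2cccc(Cl)c2)[n:9][o:1][c:8]1Br` keeps that ring, with the bromine on C8 beside O1, the methyl group on C3 and the ring from the nitrile oxide on C7.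

The alkyne stays the same through all four members, and only the group on C7 changes. That group stands directly on a reacting atom, so any change in it sits right at the new C7-C3 bond. In the 3-chlorophenyl member there is one ring carbon between the carbon holding chlorine and the carbon bonded to C7. The isopropyl member `CC(C)[C:7]#[N+:9][O-:1]` stands apart from the other three: C7 carries a saturated carbon with two methyl groups, and there is no ring on it at all. The 3-fluorophenyl member `[O-:1][N+:9]#[C:7]c1cccc(F)c1` puts fluorine at the place where the 3-chlorophenyl member has chlorine. The 2-chlorophenyl member `[O-:1][N+:9]#[C:7]c1ccccc1Cl` moves the chlorine onto the ring carbon right beside the one bonded to C7. Three members carry a ring and one carries an open chain; the 3-chlorophenyl and 3-fluorophenyl members have the halogen at the same ring place, and the 2-chlorophenyl member has it right beside the carbon bonded to C7.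

The forecaster reasoned that the alkyne would be mildly electron-rich on its methyl side, so that an electron-poor nitrile oxide would be helped most. It reasoned that a meta halogen would pull electron density away from C7 and would strengthen the interaction in the forming C7-C3 bond. The forecaster judged that chlorine would take up the charge shift a little better than fluorine, and it expected the 3-chlorophenyl member to have the lowest barrier, with the 3-fluorophenyl member next. The forecaster thought that the 2-chlorophenyl member would have the same pull but would pay for the place of its chlorine. Either the ring would twist and give up part of the benefit, or the chlorine would press on the forming C7-C3 bond, and both should cost energy. The forecaster expected that cost to put this member above the other two halogen rings. The forecaster thought that the isopropyl group would push electron density into the nitrile oxide and would weaken the match with the alkyne. It expected this member to have the highest barrier of the four.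

Now for the energies. Unless something else is named, an energy here is an electronic energy at ωB97M-V/def2-TZVP on geometries from B3LYP-D3(BJ)/def2-SVP in the gas phase and a barrier is counted from the separated molecules. As to the barriers, the blind forecast that the barriers would rise in the order the 3-chlorophenyl member, the 3-fluorophenyl member, the 2-chlorophenyl member and the isopropyl member stays open: the calculation does not settle it: in rising order of the barrier in electronic energy above the separated molecules at ωB97M-V/def2-TZVP//B3LYP-D3(BJ)/def2-SVP in the gas phase: the 2-chlorophenyl member, 17.3 kcal/mol, and the 3-chlorophenyl member, 17.8 kcal/mol, and the 3-fluorophenyl member, 17.9 kcal/mol, and the isopropyl member, 18.0 kcal/mol, about the same. The calculation spans a range of 0.7 kcal/mol between the lowest and the highest value of the barrier in electronic energy above the separated molecules at ωB97M-V/def2-TZVP//B3LYP-D3(BJ)/def2-SVP in the gas phase in the series.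

What about the reaction energy? In rising order of the reaction energy in electronic energy between the separate, relaxed molecules of the two sides at ωB97M-V/def2-TZVP//B3LYP-D3(BJ)/def2-SVP in the gas phase: the 3-chlorophenyl member, -85.5 kcal/mol, and the 3-fluorophenyl member, -85.3 kcal/mol, and the isopropyl member, -85.0 kcal/mol, and the 2-chlorophenyl member, -84.9 kcal/mol, about the same.

Next comes the shape of the transition state. Charges are IAO charges and bond orders are Wiberg bond orders in the IAO basis, at B3LYP-D3(BJ)/def2-SVP. The transition state is early in all four members. The optimised structures have lengths of 2.27 Å for C7-C3 and 2.30 Å for O1-C8 at the transition state of the 3-chlorophenyl member, and lengths of 2.28 Å for C7-C3 and 2.32 Å for O1-C8 at the transition state of the isopropyl member. The other pair of structures has lengths of 2.27 Å for C7-C3 and 2.30 Å for O1-C8 at the transition state of the 3-fluorophenyl member, and lengths of 2.27 Å for C7-C3 and 2.30 Å for O1-C8 at the transition state of the 2-chlorophenyl member. How do the two new bonds compare within each member? C7-C3 and O1-C8 are about equally far along at the transition state of the 3-chlorophenyl member, and at the transition state of the isopropyl member, C7-C3 and O1-C8 are about equally far along. Likewise, C7-C3 and O1-C8 are about equally far along at the transition state of the 3-fluorophenyl member, and at the transition state of the 2-chlorophenyl member, C7-C3 and O1-C8 are about equally far along.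

Now the charge on O1. The calculation places -0.30 e on O1 at the transition state of the 3-chlorophenyl member and -0.31 e on O1 at the transition state of the isopropyl member. For the remaining pair it places -0.30 e on O1 at the transition state of the 3-fluorophenyl member and -0.29 e on O1 at the transition state of the 2-chlorophenyl member.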